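`Cl/[CH:7]=[CH:2]/[CH:5]=[CH2:9].CO/[CH:8]=[CH:6]/C=O`

I start with the ring of atoms in which the bonds change. At the saddle point the reacting atoms form a ring of six: C9, C5, C2, C7, C6, C8, and back to C9. I want to see where each atom comes from.

The diene is `Cl/[CH:7]=[CH:2]/[CH:5]=[CH2:9]`. C7 bears the chlorine. C9 is the methylene end. At the saddle point the diene is s-cis.

The other molecule is `CO/[CH:8]=[CH:6]/C=O`. C8 bears the methoxy group. C6 bears the aldehyde group.

Now the bonds. C9-C8 forms. C7-C6 forms. That makes two new bonds. C9-C5 drops to a single bond. C2-C7 drops to a single bond. C8-C6 drops to a single bond. C5-C2 rises to a double bond. I write the product as `CO[C@H:8]1[CH2:9][CH:5]=[CH:2][C@@H:7](Cl)[C@@H:6]1C=O`. It is a cyclohexene, with chlorine, aldehyde and methoxy groups on three neighbouring ring carbons. The approach is exo.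

The bookkeeping is done. Now I need an energy, and an energy needs a convention. Here the level is B3LYP-D3(BJ)/def2-SVP in the gas phase and the energies are given in electronic energy, unless something else is named; a barrier is counted from the separated molecules. The saddle point and the minima on both sides were optimised at that level. All other levels are single points on those structures.

What do I want to know? How high is the barrier at the level that found the structures? What does each other level give for this same saddle point? By how much does each one differ from the geometry's own level?

The barriers come before anything else. In the calculation, keeping the structures of the saddle point and of the minima on both sides as B3LYP-D3(BJ)/def2-SVP gave them, the barrier in electronic energy above the separated molecules in the gas phase is 17.1 kcal/mol at B3LYP-D3(BJ)/def2-SVP, 16.9 kcal/mol at B3LYP-D3(BJ)/6-31G(d), 14.8 kcal/mol at PBE0-D3(BJ)/def2-SVP, 24.3 kcal/mol at ωB97M-V/def2-TZVP and 25.3 kcal/mol at ωB97X-D/def2-TZVP.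

Next the reaction energies, in the same order of levels. The geometry's own level gives a reaction energy in electronic energy between the separate, relaxed molecules of the two sides at B3LYP-D3(BJ)/def2-SVP in the gas phase that comes to -35.2 kcal/mol. With the other basis set I find a reaction energy in electronic energy between the separate, relaxed molecules of the two sides at B3LYP-D3(BJ)/6-31G(d)//B3LYP-D3(BJ)/def2-SVP in the gas phase that comes to -35.7 kcal/mol. The next level has a reaction energy in electronic energy between the separate, relaxed molecules of the two sides at PBE0-D3(BJ)/def2-SVP//B3LYP-D3(BJ)/def2-SVP in the gas phase that comes to -44.1 kcal/mol. Then comes a reaction energy in electronic energy between the separate, relaxed molecules of the two sides at ωB97M-V/def2-TZVP//B3LYP-D3(BJ)/def2-SVP in the gas phase that comes to -38.1 kcal/mol. The final level yields a reaction energy in electronic energy between the separate, relaxed molecules of the two sides at ωB97X-D/def2-TZVP//B3LYP-D3(BJ)/def2-SVP in the gas phase that comes to -35.1 kcal/mol.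

Now the shifts of the barrier, one level at a time. Set against B3LYP-D3(BJ)/def2-SVP, B3LYP-D3(BJ)/6-31G(d)//B3LYP-D3(BJ)/def2-SVP moves the barrier, counted from the separated molecules, by 0.1 kcal/mol, which counts as about the same, both in electronic energy in the gas phase. Set against B3LYP-D3(BJ)/def2-SVP, PBE0-D3(BJ)/def2-SVP//B3LYP-D3(BJ)/def2-SVP lowers the barrier, counted from the separated molecules, by 2.3 kcal/mol, both in electronic energy in the gas phase. Set against B3LYP-D3(BJ)/def2-SVP, ωB97M-V/def2-TZVP//B3LYP-D3(BJ)/def2-SVP raises the barrier, counted from the separated molecules, by 7.2 kcal/mol, both in electronic energy in the gas phase. Set against B3LYP-D3(BJ)/def2-SVP, ωB97X-D/def2-TZVP//B3LYP-D3(BJ)/def2-SVP raises the barrier, counted from the separated molecules, by 8.3 kcal/mol, both in electronic energy in the gas phase.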